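Question: in the step drawn here, what stands at the reacting atoms, and which bonds between them are new or gone? One reactant, `CO/[CH:4]=[CH:7]/[CH2:3][B:2](OC)OC`, carries a methoxy group on C4. C4 is joined by a double bond to C7, C7 by a single bond to C3, and C3 to B2, which bears two methoxy groups. As drawn, the methoxy group on C4 and the carbon C3 lie trans across the double bond between C4 and C7. The other reactant, `FC(F)[CH:5]=[O:1]`, is difluoroacetaldehyde: C5 carries a hydrogen and a difluoromethyl group and is joined by a double bond to O1. The product side is one molecule, `CO[C@@H:4]([CH:7]=[CH2:3])[C@H:5](C(F)F)[O:1][B:2](OC)OC`. The step drawn here, read from left to right, is an allylboration of an aldehyde.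

The new carbon-carbon bond is C4-C5, which joins the methoxy-bearing end of the double bond in the one reactant to the aldehyde carbon of the other. B2-O1 forms and C3-B2 breaks: boron passes from C3 to O1. C4-C7 drops to a single bond and C7-C3 rises to a double bond, and C7 and C3 make up a vinyl group on C4. O1-C5 drops to a single bond. The product is a borate ester in which O1 links C5 to B2, and B2 carries its two methoxy groups beside O1. In it, C4 bears a hydrogen, the methoxy group, the vinyl group and C5. C5 bears a hydrogen, the difluoromethyl group, O1 and C4. Both carbons are drawn as stereocentres.

Reaction energies are differences between the separate, relaxed molecules of the two sides; only the level of the energy changes: the geometries are those of B3LYP-D3(BJ)/def2-SVP; the comparison is of electronic energies in the gas phase. This step's reaction energy reads -44.6 kcal/mol at B3LYP/def2-SVP and -50.2 kcal/mol at B3LYP-D3(BJ)/def2-SVP; that is a shift of -5.6 kcal/mol. In this class, with 98 steps counted, shifts run from -7.0 kcal/mol to -4.7 kcal/mol in eight cases of ten, with a median of -5.9 kcal/mol; among those counted, this step lies inside that span. For a further step in this class, take 5.9 kcal/mol off its reaction energy at B3LYP/def2-SVP to estimate the one at B3LYP-D3(BJ)/def2-SVP, with a margin of 1.2 kcal/mol (how far the span above reaches from its median); the margin is on the shift between the two levels alone, not on how accurate either level is. For this step the rule yields -44.6 kcal/mol less 5.9 kcal/mol, that is -50.5 kcal/mol, where B3LYP-D3(BJ)/def2-SVP gives -50.2 kcal/mol, 0.3 kcal/mol away, inside the margin.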